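Student: What does this methoxy ester do when it rearranges, and how high is the climb?

Tutor: Begin with what the drawing shows, `COC(=O)[C:2]([CH2:1][C@H:8](OC)[CH:3]=[CH2:5])=[CH2:4]>>COC(=O)[C:2](=[CH2:1])[CH2:4][CH2:5]/[CH:3]=[CH:8]\OC`. A methoxy group sits on C8, and the ester group sits on C2. C1 is the methylene carbon between C2 and C8, while C4 and C5 are the methylene ends of the two alkenes. C3 joins C8 to C5. Reading across the arrow, C5-C4 forms and C8-C1 breaks. C3-C8 rises to a double bond, C1-C2 rises to a double bond, C5-C3 drops to a single bond and C2-C4 drops to a single bond. The step drawn here, read from left to right, is a Cope rearrangement.

What would one expect from these structures alone? The forecaster pictured the six atoms C4, C2, C1, C8, C3 and C5 moving through a cyclic transition state in one concerted motion. It concluded that the path should pass a single transition state with no intermediate. The forecaster reasoned that the oxygen on C8 should help that carbon as C8-C1 loosens. It argued that the ester group should loosen that bond further. The forecaster expected the two groups to pull the barrier below that of an unsubstituted diene. The forecaster expected C8-C1 to change before C5-C4, given the oxygen on the breaking carbon. It judged that the cyclic motion should keep the transition state central.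

Now let us follow the path itself. For the energies, what follows is electronic energy at B3LYP-D3(BJ)/def2-SVP in the gas phase, with each barrier counted from the minimum at the reactant end of the path, wherever nothing else is named. For the bonds, charges are IAO charges and bond orders are Wiberg bond orders in the IAO basis.

Take C5-C4 and C8-C1 as the bonds to watch: once 2% of the stretch of the path in which the bonds change lies behind, the electronic energy at B3LYP-D3(BJ)/def2-SVP in the gas phase has come to 8.7 kcal/mol above the minimum at the reactant end of the path; C5-C4 measures 2.58 Å (bond order 0.07), C8-C1 measures 1.59 Å (0.91).

Where does the transition state lie? 49% of the stretch of the path in which the bonds change lies before the transition state. The blind forecast that the transition state would be central holds: at the transition state the two forming and breaking bonds stand, on average, at 47% of their change in bond order; under 40% counts as early and over 60% as late, so it is central; the per cent of the stretch measures something else, the place on the way.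

How high is that point? The calculation gives a barrier that comes to 32.1 kcal/mol above the minimum at the reactant end of the path, in electronic energy at ωB97M-V/def2-TZVP//B3LYP-D3(BJ)/def2-SVP in the gas phase. Beside it stands a barrier that comes to 26.0 kcal/mol above the minimum at the reactant end of the path, in electronic energy at B3LYP-D3(BJ)/def2-SVP in the gas phase. The blind forecast of 27.0 kcal/mol for the barrier in electronic energy above the minimum at the reactant end of the path at B3LYP-D3(BJ)/def2-SVP in the gas phase turned out 1.0 kcal/mol too high, which counts as a hit.

On the timing, the blind forecast that C8-C1 would change before C5-C4 along the path stays open: the calculation does not settle it. As for the form of the path, the forecast that the path would run in one stage holds: the path has a single stage.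

Beyond the top, look again at C5-C4 and C8-C1: once 97% of the stretch of the path in which the bonds change lies behind, the electronic energy at B3LYP-D3(BJ)/def2-SVP in the gas phase has come to 4.6 kcal/mol above the minimum at the reactant end of the path; C5-C4 measures 1.60 Å (bond order 0.93), C8-C1 measures 2.52 Å (0.07).

From the point at 97% of that stretch the energy has 10.6 kcal/mol yet to fall to the minimum at the product end of the path. Overall the calculation arrives at a reaction energy that comes to -6.0 kcal/mol between the minima at the two ends of the path, in electronic energy at B3LYP-D3(BJ)/def2-SVP in the gas phase.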